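`Fc1ccc([C:4]#[N+:2][O-:6])cc1.C[C:5]#[C:3]CO`

The ring to watch has five atoms, C4, N2, O6, C3 and C5, and the whole step is drawn here: `Fc1ccc([C:4]#[N+:2][O-:6])cc1.C[C:5]#[C:3]CO>>C[c:5]1[c:4](-c2ccc(F)cc2)[n:2][o:6][c:3]1CO`. As drawn, from left to right, this step is a 1,3-dipolar cycloaddition of a nitrile oxide to an alkyne. On the left stand two separate molecules. The first, `[O-:6][N+:2]#[C:4]c1ccc(F)cc1`, is the nitrile oxide: a benzene ring with fluorine on one carbon and, para to it, the chain of C4, N2 and O6. C4 is triple-bonded to N2, which carries a formal plus charge, and O6 carries a formal minus charge. The second, `C[C:5]#[C:3]CO`, is a small alkyne with its triple bond between C5 and C3; a methyl group stands on C5 and a hydroxymethyl group stands on C3. On the right stands one molecule, `C[c:5]1[c:4](-c2ccc(F)cc2)[n:2][o:6][c:3]1CO`, an isoxazole whose ring is made of the five atoms named at the start. Two bonds form. C4-C5 is a new carbon-carbon bond, joining the carbon that bears the fluorophenyl group to the carbon that bears the methyl group. O6-C3 is a new carbon-oxygen bond, joining the oxygen to the carbon that bears the hydroxymethyl group. No pair of labelled atoms loses its bond outright. C4-N2 drops to a double bond in the drawing. C5-C3 drops to a double bond as well. The right side is drawn with neither formal charge. Everything here is at B3LYP-D3(BJ)/def2-SVP in the gas phase, the geometries and harmonic frequencies too; throughout this class two molecules become one; both reaction energies are taken between the separate, relaxed molecules of the two sides, the reactant side's energy being taken off the product side's. In electronic energy the reaction energy is -79.7 kcal/mol, with zero-point energy -74.9 kcal/mol: this step's correction comes to +4.8 kcal/mol. Joining two molecules into one turns part of their free motion into vibrations; each vibration holds zero-point energy even at absolute zero, and the product side carries more of that energy. Over all 22,029 computed steps in which two molecules become one, whatever their class, none larger than 28 non-hydrogen atoms, the median correction is +4.5 kcal/mol, four in five from +3.4 kcal/mol to +5.6 kcal/mol; a step of an unknown class can go by this: add 4.5 kcal/mol to its electronic reaction energy, give or take 1.1 kcal/mol. That count is mostly of cycloadditions, though, and a whole class of any kind can lie outside its margin. Narrowed to this class (231 counted steps) the median correction is +4.7 kcal/mol and four in five fall between +3.9 kcal/mol and +5.1 kcal/mol; this step lies inside that range. The finer rule puts the reaction energy with zero-point energy of a further step of the class at its electronic reaction energy plus 4.7 kcal/mol, margin 0.8 kcal/mol, that range's farthest reach from its median; such a margin covers the correction alone and says nothing of how accurate either reaction energy is. On this step, by the count of molecules alone, -79.7 kcal/mol plus 4.5 kcal/mol gives -75.2 kcal/mol, 0.3 kcal/mol from the computed -74.9 kcal/mol: inside the count's margin of 1.1 kcal/mol. The class's rule on this step: -79.7 kcal/mol plus 4.7 kcal/mol gives -75.0 kcal/mol, 0.1 kcal/mol from the computed -74.9 kcal/mol, inside the class's margin of 0.8 kcal/mol; here the class's rule comes nearer.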